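`CC(=O)[N-:4]/[N+:9](C)=[N:2]/C.C/[CH:7]=[CH:5]/C>>CC(=O)[N:4]1[N:9](C)[N:2](C)[C@H:7](C)[C@H:5]1C`

`CC(=O)[N-:4]/[N+:9](C)=[N:2]/C.CO/[CH:5]=[CH:7]/C>>CO[C@H:5]1[N:4](C(C)=O)[N:9](C)[N:2](C)[C@@H:7]1C`

As drawn, from left to right, either reaction is a 1,3-dipolar cycloaddition of an azimine to an alkene.

Same in the methyl member and the methoxy member: the azimine, a chain of three nitrogens, N4, N9 and N2. N4 carries the acetyl group and the formal negative charge. N9 carries a methyl group and the formal positive charge. N2 carries a methyl group and is double-bonded to N9. Also the same: the alkene has a double bond between C7 and C5, and C7 carries a methyl group. Two bonds form in both reactions, N2-C7 and N4-C5. As drawn, no bond breaks outright: the C7-C5 double bond drops to a single bond, and the N2-N9 double bond drops to a single bond. The one change is the group on C5: a methyl group in the methyl member, a methoxy group, attached through its oxygen, in the methoxy member. C5 is a reacting atom, the alkene end that takes the new bond to N4, so the changed group sits directly on an atom that gains a bond. Each product is a saturated five-membered ring of N4, N9, N2, C7 and C5, with no formal charges. The acetyl group stays on N4, methyl groups stay on N9, N2 and C7, and C5 keeps its methyl or methoxy group.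

One set of geometries, from B3LYP-D3(BJ)/def2-SVP, serves both levels; the numbers compared are electronic energies in the gas phase; a gap is called only where it is larger than 1.0 kcal/mol; the two barriers have one kind of zero: the separated molecules.

The methyl member comes to a barrier of 7.9 kcal/mol at B3LYP-D3(BJ)/def2-SVP, the methoxy member to one of 5.5 kcal/mol: the two lie 2.4 kcal/mol apart, and the methoxy member has the lower barrier.

For the methyl member the barrier at ωB97M-V/def2-TZVP is 15.4 kcal/mol, for the methoxy member it is 14.2 kcal/mol; the gap is 1.2 kcal/mol, and the lower barrier is the methoxy member's.

With the change of level the methyl member's barrier moves by +7.5 kcal/mol and the methoxy member's by +8.7 kcal/mol; with its sign, as the methoxy member's barrier less the methyl member's, the gap reads -2.4 kcal/mol and then -1.2 kcal/mol: a move of 1.2 kcal/mol.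

For the 189 pairs counted in this class, which 162 reactions make up, the same change of level moves a barrier by 7.7 kcal/mol in the median and a pair's gap by 0.8 kcal/mol, sizes without sign; eight of ten gaps move by 1.4 kcal/mol or less; counted over the 117 pairs whose gap is called at B3LYP-D3(BJ)/def2-SVP: the same order at ωB97M-V/def2-TZVP in 91, the other order in none, too close to call in 26; the count holds this pair too.

When a further pair of the class is taken up, take the gap at B3LYP-D3(BJ)/def2-SVP as the estimate of the gap at ωB97M-V/def2-TZVP, usually to within 1.4 kcal/mol; a single barrier is another matter: its median move, 7.7 kcal/mol, is at least twice the gap's, 0.8 kcal/mol; what is counted is how the change of level carries through a pair, not the error of either level.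

This pair's own move of the gap, 1.2 kcal/mol, lies within the 1.4 kcal/mol of eight in ten; the methoxy member has the lower barrier at B3LYP-D3(BJ)/def2-SVP and at ωB97M-V/def2-TZVP alike: the order holds.

How often such an estimate holds was counted on some computed cases of the class; for further cases it may hold less often.

Where a member can go endo or exo, its endo transition state is the one taken; the exo paths are not compared here. Endo and exo go by the alkene's methyl group here, and not by the group that is varied.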